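The bonds to be made and the bonds to be broken are named here by the labels of their atoms, in this reaction: `C[C:3](=[CH2:1])/[CH:6]=[CH:4]/Cl.N#C[C:5]#[CH:8]>>C[C:3]1=[CH:6][C@H:4](Cl)[CH:8]=[C:5](C#N)[CH2:1]1`. The step drawn here, read from left to right, is a Diels-Alder reaction with an alkyne as the dienophile.

Which bonds are new? C1-C5 forms and C4-C8 forms: two new carbon-carbon single bonds, each joining an end of the diene to a carbon of the alkyne. No bond breaks outright in this step, and every other change is a change of bond order.

Which bonds change their order? In the diene `[CH2:1]=[C:3](C)/[CH:6]=[CH:4]/Cl`, C1-C3 and C6-C4 are the double bonds, and C3-C6 is the single bond between them. C1-C3 drops to a single bond, C6-C4 drops to a single bond, and C3-C6 rises to a double bond. In the alkyne `[CH:8]#[C:5]C#N`, C5-C8 is the triple bond, and it drops to a double bond.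

What sits at the reacting atoms? C1 is the methylene end of the diene. C4 is the other end and carries chlorine and one hydrogen; chlorine and C3 stand trans across C6-C4 as drawn. C3 bears the methyl group, and C6 bears one hydrogen. In the alkyne, C5 bears the cyano group and C8 bears one hydrogen. So the methylene end C1 is joined to the carbon with the cyano group, and the chlorine-bearing C4 is joined to the terminal carbon C8.

What is new in the product `C[C:3]1=[CH:6][C@H:4](Cl)[CH:8]=[C:5](C#N)[CH2:1]1`? A six-membered carbon ring closes, with its two double bonds separated on one side by the methylene carbon C1 and on the other by C4. C4 is now a stereocentre, drawn with one configuration, and bears chlorine and one hydrogen.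

Both barriers are electronic energies in the gas phase, counted from the separated molecules, on geometries from B3LYP-D3(BJ)/def2-SVP. This step's barrier is 14.1 kcal/mol at B3LYP-D3(BJ)/def2-SVP and 16.5 kcal/mol at B3LYP-D3(BJ)/def2-TZVP: it moves by +2.4 kcal/mol. In its class, 78 steps computed alike, the same change comes to +2.5 kcal/mol in the median and to between +1.6 kcal/mol and +3.1 kcal/mol in eight of ten: this step lies inside that span. For a next step of this class computed alike: add the class's median to the barrier at B3LYP-D3(BJ)/def2-SVP and allow for 0.9 kcal/mol: in eight of ten or more of these steps the sum lay that near the barrier at B3LYP-D3(BJ)/def2-TZVP. This step's own sum, 16.6 kcal/mol, misses its barrier at B3LYP-D3(BJ)/def2-TZVP by 0.1 kcal/mol: within the allowance; without the median added the miss is 2.4 kcal/mol; this step is one of the 78 steps counted.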